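Notes on which bonds get made and broken, going by the atom labels in `C1CC([C@@H:1]2O[CH2:9][CH:8]=[CH:3]2)C1>>C1CC([c:1]2o[cH:9][cH:8][cH:3]2)C1.[H][H]`. The step drawn here, read from left to right, is a loss of dihydrogen from a five-membered ring (a 1,4-elimination across the ring).

The reactant `[CH:8]1=[CH:3][C@H:1](C2CCC2)O[CH2:9]1` is a dihydrofuran: a five-membered ring of C1, the ring oxygen, C9, C8 and C3, with its one double bond at C3-C8. The oxygen carries no label, and none of its bonds changes. C1 and C9 are the two saturated ring carbons, each bonded to that oxygen. C1 bears H1, a cyclobutyl group, the oxygen and C3, and its configuration is specified in the drawing. C9 is a methylene carbon: it bears H9, another hydrogen with no label, the oxygen and C8. C3 and C8 bear one unnamed hydrogen each. The cyclobutyl group is a four-membered carbon ring attached to C1 by a single bond, and the drawing shows no change anywhere in it.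

Two bonds break, H1-C1 and C9-H9, both of them carbon-hydrogen bonds. One bond forms, H1-H9, between the two hydrogens from those ring carbons, and these two atoms make up the dihydrogen molecule `[H][H]`. The five-membered ring stays intact as a ring, with all five of its atoms. Within it, C1-C3 rises to a double bond, C8-C9 rises to a double bond, and C3-C8 drops to a single bond.

The product `[cH:8]1[cH:9]o[c:1](C2CCC2)[cH:3]1` is a furan, and what is new in it is the pair of ring double bonds, C1-C3 and C8-C9. C1 now bears the cyclobutyl group, the oxygen and C3, and C9 bears the unnamed hydrogen, the oxygen and C8.

Counted from the reactant at its lowest located minimum; in this class one molecule passes through the saddle point; all at B3LYP-D3(BJ)/def2-SVP in the gas phase, the geometries and harmonic frequencies too.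

Vibrations keep half a quantum each even at absolute zero: the zero-point energy; its change on the way to the saddle point goes into the barrier.

50.1 kcal/mol in electronic energy, 45.4 kcal/mol with zero-point energy: a correction of -4.7 kcal/mol.

159 reactions counted for the class: a median correction of -4.6 kcal/mol, four in five between -5.1 kcal/mol and -4.5 kcal/mol.

A margin of 0.5 kcal/mol around the electronic barrier less 4.6 kcal/mol took in at least four in five of these reactions: keep it for a further reaction.

What the median correction gives here, 45.5 kcal/mol, misses the computed 45.4 kcal/mol by 0.1 kcal/mol: inside the margin.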